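`Cl[C:1]#[N+:7][O-:5].O=C1C=CC(=O)[CH:8]=[C:6]1Cl`

Two bonds have to be made: C1-C8 and O5-C6. C8-C6 drops to a single bond, and C1-N7 drops to a double bond. The molecule `[O-:5][N+:7]#[C:1]Cl` brings C1, N7 and O5, the six-membered ring brings C8 and C6, and these five atoms close a new ring: `Cl[C:1]#[N+:7][O-:5].O=C1C=CC(=O)[CH:8]=[C:6]1Cl>>O=C1C=CC(=O)[C@@H:8]2[C:1](Cl)=[N:7][O:5][C@:6]12Cl`.

What differs between the two reactions? The partner `[O-:5][N+:7]#[C:1]Cl` stays as it is, and the six-membered ring keeps its two carbonyl groups. One group changes, the one on C6. The chloro member `O=C1C=CC(=O)[C:6](Cl)=[CH:8]1` carries chlorine there, and the acetyl member `CC(=O)[C:6]1=[CH:8]C(=O)C=CC1=O` carries an acetyl group. C6 is an atom that gains a bond, O5-C6, and the varied group stands directly on it. C8 gains the other new bond, C1-C8, and stands next to the varied position, with a hydrogen of its own.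

This leaves three open questions. What does the exchange on C6 do to the barrier? Does it reach the new bond at C6 in the transition state? Does it reach the new bond one atom away?

The barrier comes next. Unless something else is named, an energy here is an electronic energy at ωB97M-V/def2-TZVP on geometries from B3LYP-D3(BJ)/def2-SVP in the gas phase, and a barrier is counted from the separated molecules. The calculation finds that from the chloro member to the acetyl member the barrier in electronic energy above the separated molecules at ωB97M-V/def2-TZVP//B3LYP-D3(BJ)/def2-SVP in the gas phase goes down by 4.6 kcal/mol, from 6.8 kcal/mol to 2.2 kcal/mol.

Now the transition state of each member. By bond order is meant the Wiberg bond order in the IAO basis, at B3LYP-D3(BJ)/def2-SVP. The varied group stands on C6, and the bond to ask about next is O5-C6. Then comes C1-C8. How long is each of them at the saddle point, and how far has each come in bond order? In the optimised structures, the two members are about the same in the C1-C8 distance, the O5-C6 distance, the share of its change in bond order that C1-C8 has made and the share of its change in bond order that O5-C6 has made, all at the transition state.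

Where on the path does the saddle point stand? In the calculation, the transition state is early in both members.

Where does the step end? In each product, the new five-membered ring of C1, N7, O5, C6 and C8 shares the C8-C6 bond with the six-membered ring. C6 still carries the varied group, now beside O5, and C1 keeps its chlorine. For these products, the calculation has the reaction energy in electronic energy between the separate, relaxed molecules of the two sides at ωB97M-V/def2-TZVP//B3LYP-D3(BJ)/def2-SVP in the gas phase for the acetyl member, -53.7 kcal/mol, is lower than that for the chloro member, -51.6 kcal/mol.

One more look at the barrier remains. Computed on the same pair of reactions, the barrier in electronic energy above the separated molecules at B3LYP-D3(BJ)/def2-SVP in the gas phase for the chloro member, 1.6 kcal/mol, is higher than that for the acetyl member, -3.1 kcal/mol.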